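`COC(=O)c1ccc([C:7]#[N+:4][CH-:5][C:6](C)=[CH2:8])cc1`

Both reactions run the same ring closure on the same chain of atoms: C7 is triply bonded to a positively charged N4, N4 is joined to the negatively charged C5, C5 is joined to C6, and C6, which carries a methyl group, is doubly bonded to the terminal C8. One member reacts as `COC(=O)c1ccc([C:7]#[N+:4][CH-:5][C:6](C)=[CH2:8])cc1>>COC(=O)c1ccc([C:7]2=[N:4][CH:5]=[C:6](C)[CH2:8]2)cc1`, the other as `COc1ccccc1[C:7]#[N+:4][CH-:5][C:6](C)=[CH2:8]>>COc1ccccc1[C:7]1=[N:4][CH:5]=[C:6](C)[CH2:8]1`. In each, C7-C8 forms. The product of each reaction holds a five-membered ring. C6-C8 drops to a single bond, C5-C6 rises to a double bond, and C7-N4 is drawn triple on the left and double on the right. The formal charges of the reactant are gone in the product as drawn.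

What differs is the group on C7, an atom that gains a bond. The 4-(methoxycarbonyl)phenyl member has an ester group on its ring, at the position opposite the carbon bound to C7. The 2-methoxyphenyl member has a methoxy group on the ring atom next to that carbon.

A drawing gives neither a barrier nor a bond length, and several things have to be known. How high is the barrier in each member? How long is the forming bond at each saddle point? Where on the path does each saddle point stand? Where does each step end?

The barrier comes first, and a barrier needs a definition: barriers are counted from the reactant at its lowest located minimum; unless something else is named they are given in electronic energy, in the gas phase, at ωB97M-V/def2-TZVP//B3LYP-D3(BJ)/def2-SVP. Across the pair, from the 4-(methoxycarbonyl)phenyl member to the 2-methoxyphenyl member the barrier in electronic energy above the reactant at its lowest located minimum at ωB97M-V/def2-TZVP//B3LYP-D3(BJ)/def2-SVP in the gas phase goes up by 2.1 kcal/mol, from 10.4 kcal/mol to 12.5 kcal/mol.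

Those two numbers leave the structures at the saddle point still to be examined. The bond to ask about is the one that ends on the changed atom, C7-C8. How long is it in each optimised structure? In the calculation, C7-C8 at the transition state of the 4-(methoxycarbonyl)phenyl member, 2.45 Å, and that bond at the transition state of the 2-methoxyphenyl member, 2.44 Å, are about the same.

Then comes the position of each saddle point on the path, and talk of progress needs a measure: bond orders are Wiberg bond orders in the IAO basis, at B3LYP-D3(BJ)/def2-SVP. The transition state is early in both members.

Where each step ends needs a number as well, and for this pair the reaction energy in electronic energy between the separate, relaxed molecules of the two sides at ωB97M-V/def2-TZVP//B3LYP-D3(BJ)/def2-SVP in the gas phase for the 4-(methoxycarbonyl)phenyl member, -51.0 kcal/mol, is lower than that for the 2-methoxyphenyl member, -49.0 kcal/mol.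

Do the barriers hang on the method used for the energies? The calculation holds one further pair of barriers, and the barrier in electronic energy above the reactant at its lowest located minimum at B3LYP-D3(BJ)/def2-SVP in the gas phase for the 4-(methoxycarbonyl)phenyl member, 12.6 kcal/mol, is lower than that for the 2-methoxyphenyl member, 15.0 kcal/mol.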